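Here is the coupling step we talked about, start and end in one line: `[Pd+:5]([c:1]1c(NO)nc(n(c1)[C@H]1C[C@H](O)[C@H](O1)CCO)=O)(<-[P:6](C(C)(C)C)(C(C)(C)C)c1c(cccc1)-c1ccccc1)<-[OH:2][B-:3]([c:4]1cccs1)(O)O>>[Pd:5]([c:1]1c(nc(=O)n(c1)[C@@H]1O[C@@H]([C@H](C1)O)CCO)NO)(<-[P:6](c1c(-c2ccccc2)cccc1)(C(C)(C)C)C(C)(C)C)(<-[OH:2][B:3](O)O)[c:4]1sccc1`

Take it from the far end of the sugar. A hydroxyethyl arm hangs on a five-membered ring that holds one ring oxygen and a free hydroxyl group. That ring is joined through its carbon next to the ring oxygen to a nitrogen of the base, a six-membered ring with two nitrogens and a carbonyl group. Walk on round the base, past the hydroxyamino group, and you reach C1, which carries the metal. Pd5 also takes P6 and O2 as donors, each drawn with an arrow. P6 belongs to biphenylyl di-tert-butylphosphine. O2 is a hydroxyl oxygen on B3, and B3 holds a pair of further hydroxyl groups plus the thiophene ring through C4. That thienyl group is the one that moves.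

The step is the transmetalation of an aryl boronate to palladium. The bond Pd5-C4 is completed, and C4-B3 is lost. The origin of energies and geometries is the neural network potential OrbMol v2.

The drawing leaves some things open. Does C4 already reach the metal before the new bond appears? How do the atoms on Pd5 sit at the top of the climb? How far does each bond travel, and what does the move cost?

C4 already touches Pd5 at the start, though the drawing shows no bond between the two. Pd5-C4 passes from 2.31 Å in the first minimum to 2.13 Å in the transition structure and to 2.01 Å in the second minimum. C4-B3 is 1.66 Å in the first minimum and 1.92 Å at the saddle point. At the saddle point the four atoms on Pd5 pair off, C4 across from P6 and O2 across from C1. B3-O2 passes from 1.55 Å in the first minimum to 1.49 Å at the transition state and to 1.40 Å in the second minimum. Pd5-O2 is 2.12 Å in the first minimum and 2.15 Å in the transition structure. Pd5-P6 goes from 2.36 Å in the first minimum to 2.40 Å at the transition state and to 2.50 Å in the second minimum. Pd5-C1 keeps the value 2.00 Å from start to end. In the end drawing O2 still sits on Pd5, and B3 carries only its oxygens.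

The potential was built to copy ωB97M-V with def2-TZVPD. Now the energies.

The measure is gas-phase electronic energy, from the first minimum, where nothing else is named. This step carries a barrier of 6.4 kcal/mol in electronic energy and a barrier of 6.2 kcal/mol in free energy at 298 K, low modes after Grimme. The path began from a single initial conformer. Counted from the start, the final form is 7.2 kcal/mol lower in electronic energy. The free energy of the step at 298 K comes to -8.1 kcal/mol. The second minimum faces a return barrier of 13.6 kcal/mol in electronic energy. No further arrangement of the groups round palladium was computed.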